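`c1ccc(O[C@H:5]2[CH:3]=[N:9][CH2:1]2)cc1`

Notes to self, working from the drawing alone. The reactant is a four-membered ring with one nitrogen and three carbons. Going round it, C5 is bonded to C3 and to C1, C3 is joined to N9 by the double bond, and N9 is bonded to C1. C5 carries the phenoxy group through its oxygen, plus one hydrogen, and it is the stereocentre of the molecule. C3 next to it carries one hydrogen and C1 is a methylene, so the oxygen substituent sits on a ring carbon that touches both the imine carbon and the methylene. The phenyl ring stands outside the four-membered ring and none of its atoms carries a label. The step as drawn: `c1ccc(O[C@H:5]2[CH:3]=[N:9][CH2:1]2)cc1>>c1ccc(O/[CH:5]=[CH:3]/[N:9]=[CH2:1])cc1`. As drawn, from left to right, this step is a four-electron ring opening of a 1-azetine.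

Reading across the arrow, the ring is gone and an open chain stands in its place, with the phenoxy group still on C5 and a methylene end at C1. C5-C1 breaks. C5-C3 rises to a double bond. N9-C1 rises to a double bond. C3-N9 drops to a single bond. That is every bond of the ring, all four, and no new bond forms between atoms that were apart. C5 is no longer a stereocentre in the drawn product, where it is a doubly bonded carbon.

Terms for everything below: the level is B3LYP-D3(BJ)/def2-SVP in the gas phase and the energies are given in electronic energy, unless something else is named; a barrier is counted from the minimum at the reactant end of the path. Bond orders are Wiberg bond orders in the IAO basis and charges are IAO charges.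

Where does the transition state lie? The transition state comes at 48% of the stretch of the path in which the bonds change, and judged by how far the bond changes have come, the transition state is central. What is the shape of the path? The path runs in one stage. How far has C5-C1 gone at the transition state? 48% into the stretch of the path in which the bonds change, the electronic energy at B3LYP-D3(BJ)/def2-SVP in the gas phase stands at 26.9 kcal/mol above the minimum at the reactant end of the path; C5-C1 is 2.11 Å long (bond order 0.55). How high is the climb from the ring? The calculation gives a 26.9 kcal/mol barrier in electronic energy above the minimum at the reactant end of the path at B3LYP-D3(BJ)/def2-SVP in the gas phase. Beside it stands a 30.9 kcal/mol barrier in electronic energy above the minimum at the reactant end of the path at ωB97M-V/def2-TZVP//B3LYP-D3(BJ)/def2-SVP in the gas phase.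

Beyond the saddle point, the bond to watch is still C5-C1. 74% into the stretch of the path in which the bonds change, the electronic energy at B3LYP-D3(BJ)/def2-SVP in the gas phase stands at 18.6 kcal/mol above the minimum at the reactant end of the path; C5-C1 is 2.31 Å long (bond order 0.24). The point at 74% of that stretch is not the path's end: its energy stands 26.4 kcal/mol above the minimum at the product end of the path. The step has a reaction energy in electronic energy between the minima at the two ends of the path at B3LYP-D3(BJ)/def2-SVP in the gas phase that comes to -7.8 kcal/mol.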